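`CO[c:3]1[cH:9][cH:6]o[cH:4]1.C/[CH:8]=[CH:2]/[N+](=O)[O-]>>CO[C:3]1=[CH:9][C@@H:6]2O[C@H:4]1[C@H:2]([N+](=O)[O-])[C@H:8]2C`

`Br[c:3]1[cH:9][cH:6]o[cH:4]1.C/[CH:8]=[CH:2]/[N+](=O)[O-]>>C[C@@H:8]1[C@@H:6]2O[C@@H:4]([C:3](Br)=[CH:9]2)[C@H:2]1[N+](=O)[O-]`

The two reactions drawn here belong to one class: read from left to right, each is a Diels-Alder reaction.

One position separates the two drawings: C3 of the furan ring bears a methoxy group in the methoxy member and a bromine atom in the bromo member. In both members the furan is the diene, a five-membered ring of one oxygen and four carbons, in which the oxygen is bonded to C4 and C6, and C3 and C9 lie between those two carbons. The dienophile in both is one alkene, with a methyl group on C8 and a nitro group on C2. Two new bonds form, C6-C8 and C4-C2, each joining an end of the diene to one alkene carbon. C8-C2 drops to a single bond, as do C3-C4 and C6-C9, and C9-C3 rises to a double bond. Each product holds all the atoms of both reactants. The varied group stands on C3, an atom that takes on no new bond to the alkene and lies next to C4, which does. Each product is a bicycle: a six-membered carbon ring of C4, C3, C9, C6, C8 and C2, bridged by the ring oxygen between C4 and C6. The varied group stays on C3, at one end of the new double bond.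

All barriers here are electronic energies in the gas phase; at 1.0 kcal/mol or less a gap counts as too close to call; for either member a barrier is the height above the separated molecules; each structure is the one optimised at B3LYP-D3(BJ)/def2-SVP, whatever the level of its energy.

The methoxy member comes to a barrier of 9.3 kcal/mol at B3LYP-D3(BJ)/def2-SVP, the bromo member to one of 14.5 kcal/mol: the two lie 5.2 kcal/mol apart, and the methoxy member has the lower barrier.

The methoxy member's barrier stands at 14.7 kcal/mol and the bromo member's at 18.4 kcal/mol at ωB97M-V/def2-TZVP, a gap of 3.7 kcal/mol with the methoxy member as the lower.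

The barriers move by +5.4 kcal/mol for the methoxy member and by +3.9 kcal/mol for the bromo member between B3LYP-D3(BJ)/def2-SVP and ωB97M-V/def2-TZVP; the gap between the two, counted as the bromo member's barrier less the methoxy member's, changes from +5.2 kcal/mol to +3.7 kcal/mol, by 1.5 kcal/mol.

Across 3,504 counted pairs of 3,747 reactions in this class, the same change of level moves a barrier by 6.8 kcal/mol in the median and a pair's gap by 0.4 kcal/mol, sizes without sign; eight of ten gaps move by 0.8 kcal/mol or less; the order that is called at B3LYP-D3(BJ)/def2-SVP, in 2,050 pairs, stands at ωB97M-V/def2-TZVP in 1,708, is turned round in 3 and is too close to call in 339; the count takes in this pair too.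

Where a further pair of the class comes in, take the gap at B3LYP-D3(BJ)/def2-SVP as the estimate of the gap at ωB97M-V/def2-TZVP, usually to within 0.8 kcal/mol; against a gap's 0.4 kcal/mol, a barrier's own median move is 6.8 kcal/mol: twice as much or more; these numbers are on the change of level alone, not on how true either level is.

The gap of this pair moves by 1.5 kcal/mol, which lies beyond the 0.8 kcal/mol that covers eight cases of ten; the methoxy member has the lower barrier at B3LYP-D3(BJ)/def2-SVP and at ωB97M-V/def2-TZVP alike: the order holds.

How often such an estimate holds was counted on some computed cases of the class; for further cases it may hold less often.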